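`C=C/[CH:6]=[CH:3]\[CH:7]=[CH:5]/[CH2:9]C(F)(F)F>>C=C[CH2:6]/[CH:3]=[CH:7]\[CH:5]=[CH:9]\C(F)(F)F`

`C=C/[CH:6]=[CH:3]\[CH:7]=[CH:5]/[CH2:9]c1ccc([N+](=O)[O-])cc1>>C=C[CH2:6]/[CH:3]=[CH:7]\[CH:5]=[CH:9]\c1ccc([N+](=O)[O-])cc1`

Each of the two reactions drawn here, read from left to right, is a [1,5]-sigmatropic hydrogen shift.

One group on C9 is the single change between the two substrates: the trifluoromethyl member carries a carbon with three fluorines there, and the 4-nitrophenyl member carries a benzene ring joined through one ring carbon, with a nitro group on the ring carbon opposite. The rest of the two molecules is identical. Each substrate is an open chain of seven carbons with three conjugated double bonds. Reading from the free end, a vinyl group stands on C6, C3-C6 is a double bond, C7-C3 is a single bond, C5-C7 is a double bond, and C9-C5 is a single bond to C9, the one saturated carbon of the chain. C9 holds two hydrogens, and H9 is one of them. In both reactions the H9-C9 bond breaks and the H9-C6 bond forms. C9 and C6 are the two ends of the five-carbon stretch C9, C5, C7, C3, C6. Along that stretch, C3-C6 drops to a single bond, C7-C3 rises to a double bond, C5-C7 drops to a single bond, and C9-C5 rises to a double bond. The changed group therefore sits directly on a reacting atom, the carbon that loses H9. Each product is again an open chain with three double bonds: C6 is now a saturated carbon between the vinyl group and a conjugated diene running from C3 to C9, and the trifluoromethyl or 4-nitrophenyl group stands on the diene's end carbon, C9.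

At 1.0 kcal/mol or less a gap counts as too close to call; the geometries come from B3LYP-D3(BJ)/def2-SVP for both kinds of energy, the harmonic frequencies from the same level; either member's barrier starts from the reactant at its lowest located minimum; the numbers compared are barriers at B3LYP-D3(BJ)/def2-SVP in the gas phase; a free energy here means 298.15 K and an ideal gas at 1 atm for every molecule.

In electronic energy, the trifluoromethyl member has a barrier of 40.3 kcal/mol and the 4-nitrophenyl member one of 35.7 kcal/mol: the two lie 4.6 kcal/mol apart, and the 4-nitrophenyl member has the lower barrier.

The barriers in free energy are 38.2 kcal/mol for the trifluoromethyl member and 34.2 kcal/mol for the 4-nitrophenyl member; between the two lies a gap of 4.0 kcal/mol, the 4-nitrophenyl member being the lower.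

From electronic energy to free energy the trifluoromethyl member's barrier moves by -2.1 kcal/mol and the 4-nitrophenyl member's by -1.5 kcal/mol; taken as the 4-nitrophenyl member's barrier less the trifluoromethyl member's, the gap is -4.6 kcal/mol in electronic energy and -4.0 kcal/mol in free energy, a move of 0.6 kcal/mol.

Among 146 counted pairs that 105 reactions of the class form, the same change of the kind of energy moves a barrier by 1.7 kcal/mol in the median and a pair's gap by 0.3 kcal/mol, sizes without sign; eight of ten gaps move by 0.8 kcal/mol or less; where the gap is called in electronic energy, in 58 pairs, the order holds in free energy in 53, turns in none and is too close to call in 5; the count takes in this pair too.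

As for a further pair of this class, what the gap is in electronic energy serves as the estimate in free energy, and eight of ten stay within 0.8 kcal/mol of that; a barrier by itself moves by 1.7 kcal/mol in the median, at least twice as far as a gap (0.3 kcal/mol); what is counted is what the change of the kind of energy does to a pair's gap, not the error of the harmonic treatment.

Here the gap moves by 0.6 kcal/mol, which is within the allowance of 0.8 kcal/mol; the order of the two holds, with the 4-nitrophenyl member the lower in electronic energy as in free energy.

How often such an estimate holds was counted on some computed cases of the class; for further cases it may hold less often.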